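`CC(C)/[CH:1]=[S+:2]/[O-:3].c1coc([C:4]#[CH:6])c1`

In the sulfine, C1 carries an isopropyl group and one hydrogen. C1 is doubly bonded to S2, which bears a formal positive charge, and S2 holds O3, which bears a formal negative charge. On the alkyne, C4 carries a furan ring, attached through the ring carbon next to the ring oxygen, and C6 is the terminal carbon with its hydrogen. The step is written as `CC(C)/[CH:1]=[S+:2]/[O-:3].c1coc([C:4]#[CH:6])c1>>CC(C)[C@H:1]1[S:2][O:3][C:4](c2ccco2)=[CH:6]1`.

The step drawn here, read from left to right, is a 1,3-dipolar cycloaddition of a sulfine (a thiocarbonyl oxide) to an alkyne.

Reading across the arrow, C1-C6 and O3-C4 are the new bonds, C1-S2 drops to a single bond, and C6-C4, a triple bond on the left, is a double bond on the right. The product holds a five-membered ring of C1, S2, O3, C4 and C6, with the isopropyl group on C1 and the furan ring on C4. At the saddle point the reacting atoms form a ring of five atoms. That structure and the minima on both sides were optimised at B3LYP-D3(BJ)/def2-SVP, and every other level here is a single point on those geometries. How high is the barrier at the level of the geometry, and what does each of the other levels do to that number? What reaction energy belongs to each level?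

For the energies, unless something else is named, an energy here is an electronic energy at B3LYP-D3(BJ)/def2-SVP in the gas phase, and a barrier is counted from the separated molecules. Three single-point levels stand beside the geometry's own, and they are taken here in turn. For the opening one, in electronic energy in the gas phase, the change from B3LYP-D3(BJ)/def2-SVP to M06-2X/6-311+G(d,p)//B3LYP-D3(BJ)/def2-SVP raises the barrier, counted from the separated molecules, by 6.4 kcal/mol. A different functional and basis set come next: in electronic energy in the gas phase, the change from B3LYP-D3(BJ)/def2-SVP to ωB97X-D/def2-SVP//B3LYP-D3(BJ)/def2-SVP raises the barrier, counted from the separated molecules, by 6.3 kcal/mol. Last stands the level that differs from the one before in its basis set alone: in electronic energy in the gas phase, the change from B3LYP-D3(BJ)/def2-SVP to ωB97X-D/def2-TZVP//B3LYP-D3(BJ)/def2-SVP raises the barrier, counted from the separated molecules, by 12.2 kcal/mol.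

As for the height of the saddle point itself, with the saddle point and the minima on both sides kept as optimised at B3LYP-D3(BJ)/def2-SVP, the barrier in electronic energy above the separated molecules in the gas phase comes to 9.4 kcal/mol at B3LYP-D3(BJ)/def2-SVP, 15.8 kcal/mol at M06-2X/6-311+G(d,p), 15.6 kcal/mol at ωB97X-D/def2-SVP and 21.6 kcal/mol at ωB97X-D/def2-TZVP.

Now the reaction energies. The passage from the two reactants to the ring comes with a -68.0 kcal/mol reaction energy in electronic energy between the separate, relaxed molecules of the two sides at B3LYP-D3(BJ)/def2-SVP in the gas phase. Next in the sequence comes a -65.4 kcal/mol reaction energy in electronic energy between the separate, relaxed molecules of the two sides at M06-2X/6-311+G(d,p)//B3LYP-D3(BJ)/def2-SVP in the gas phase. The third entry is a -72.3 kcal/mol reaction energy in electronic energy between the separate, relaxed molecules of the two sides at ωB97X-D/def2-SVP//B3LYP-D3(BJ)/def2-SVP in the gas phase. The sequence closes with a -52.9 kcal/mol reaction energy in electronic energy between the separate, relaxed molecules of the two sides at ωB97X-D/def2-TZVP//B3LYP-D3(BJ)/def2-SVP in the gas phase.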